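`c1csc([C:5]#[CH:9])c1.Cl[B:2](Cl)[Cl:8]>>Cl[B:2](Cl)/[C:5](c1cccs1)=[CH:9]\[Cl:8]`

`CC(C)[C:5]#[CH:9].Cl[B:2](Cl)[Cl:8]>>CC(C)/[C:5](=[CH:9]/[Cl:8])[B:2](Cl)Cl`

Read from left to right, both reactions drawn here are of one class: each is a haloboration of an alkyne, boron and the halogen adding to one side over four centres.

One group separates the two structures: the substituent on C5 is a 2-thienyl ring in the 2-thienyl member and an isopropyl group in the isopropyl member. The thienyl ring has five atoms, four carbons and one sulfur, and it is attached through the carbon next to sulfur. The isopropyl group is attached through its central carbon, which bears two methyl groups. Each alkyne is terminal: C5 carries the varied group, C9 carries one hydrogen, and a triple bond joins the two carbons. The partner in both members is boron trichloride, in which B2 carries three chlorine atoms, one of them Cl8. In both members the C5-B2 bond forms, the C9-Cl8 bond forms and the B2-Cl8 bond breaks. The link C5-C9 is triple in the alkyne and double in the product. The varied group therefore stands directly on a reacting atom, C5, the carbon that receives boron. Each product is a chloroalkene: C5 bears the varied group and a dichloroboryl group, and C9 bears hydrogen and Cl8.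

All barriers here come from one level, B3LYP-D3(BJ)/def2-SVP, in the gas phase; at 1.0 kcal/mol or less a gap counts as too close to call; one set of geometries, from B3LYP-D3(BJ)/def2-SVP, serves both kinds of energy, and the harmonic frequencies come from there too; either member's barrier starts from the separated molecules; 298.15 K and 1 atm, ideal gas, are the conditions of the free energies; at the saddle point the two molecules move as one: of two molecules' translation and rotation only one molecule's is left, and the free energy counts that loss where the electronic energy does not.

In electronic energy the barrier is 15.3 kcal/mol for the 2-thienyl member and 12.8 kcal/mol for the isopropyl member; the isopropyl member's is the lower by 2.5 kcal/mol.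

In free energy one finds a barrier of 27.5 kcal/mol for the 2-thienyl member and of 25.0 kcal/mol for the isopropyl member: the two lie 2.5 kcal/mol apart, and the isopropyl member has the lower barrier.

With the change of the kind of energy the 2-thienyl member's barrier moves by +12.2 kcal/mol and the isopropyl member's by +12.2 kcal/mol; the gap, the isopropyl member's barrier less the 2-thienyl member's, stays at -2.5 kcal/mol: unchanged to the tenth.

Over 35 counted pairs, made of 39 reactions of this class, barriers move by 12.2 kcal/mol in the median, gaps by 0.5 kcal/mol, each taken without its sign; in eight of ten pairs the gap moves by 1.0 kcal/mol at most; the order that is called in electronic energy, in 30 pairs, stands in free energy in 29, is turned round in none and is too close to call in 1; the count takes in this pair too.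

Where a further pair of the class comes in, what the gap is in electronic energy serves as the estimate in free energy, and eight of ten stay within 1.0 kcal/mol of that; the barriers themselves move at least twice as far: 12.2 kcal/mol in the median against 0.5 kcal/mol; the 1.0 kcal/mol comes from the spread of the gaps' moves and says nothing of the error of the harmonic treatment.

With 0.0 kcal/mol, the move of this pair's gap lies within the allowance of 1.0 kcal/mol; the isopropyl member has the lower barrier in electronic energy and in free energy alike: the order holds.

How often such an estimate holds was counted on some computed cases of the class; for further cases it may hold less often.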